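Two bonds concern you in `C[O:6][C:7][CH2:1]C1CC1>>C[O:6]/[CH:7]=[CH:1]\C1CC1`: H1-C7 has to form and H1-C1 has to break. As drawn, from left to right, this step is a 1,2-shift of hydrogen in a singlet carbene.

Let us read the left side together. What does C7 carry? Only two bonds as drawn, one to O6 and one to C1. And C1? It holds H1, a second hydrogen and the cyclopropyl ring. Now look at the right side. C7 has picked up H1, C1 keeps its other hydrogen, and C1-C7 rises to a double bond. The methyl group stays on O6, and the ring of three carbons comes through the step as drawn. So one hydrogen travels to the neighbouring carbon, and the rest of the skeleton stays connected as it was.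

The saddle point of this step and the minima on both sides were optimised at B3LYP-D3(BJ)/def2-SVP. Every other level you meet today is a single point on those geometries. What does that leave open? How high is the barrier to moving H1? What does the dispersion term do to that number? And what happens to it at each of the other levels?

Here is the convention to carry with you: the setting, unless another is named: electronic energy, B3LYP-D3(BJ)/def2-SVP, the gas phase, with a barrier measured from the reactant at its lowest located minimum.

Take the dispersion term to begin with: at B3LYP-D3(BJ)/def2-SVP, in electronic energy, the D3(BJ) dispersion term moves the barrier, counted from the reactant at its lowest located minimum, by 0.3 kcal/mol: the two values count as about the same. Now turn to the two triple-zeta single points, one at a time. Going from B3LYP-D3(BJ)/def2-SVP to PBE0-D3(BJ)/def2-TZVP//B3LYP-D3(BJ)/def2-SVP, in electronic energy in the gas phase, lowers the barrier, counted from the reactant at its lowest located minimum, by 1.1 kcal/mol. And the remaining level? Going from B3LYP-D3(BJ)/def2-SVP to ωB97X-D/def2-TZVP//B3LYP-D3(BJ)/def2-SVP, in electronic energy in the gas phase, moves the barrier, counted from the reactant at its lowest located minimum, by 1.0 kcal/mol: the two values count as about the same.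

Those were shifts. What, then, are the barriers themselves? On the geometries optimised at B3LYP-D3(BJ)/def2-SVP, the saddle point's and those of the minima on both sides, the barrier in electronic energy above the reactant at its lowest located minimum in the gas phase comes to 19.0 kcal/mol at B3LYP-D3(BJ)/def2-SVP, 18.7 kcal/mol at B3LYP/def2-SVP, 17.9 kcal/mol at PBE0-D3(BJ)/def2-TZVP and 20.0 kcal/mol at ωB97X-D/def2-TZVP.

Now the two ends of the step. How does the product `CO/C=C\C1CC1` stand against the reactant `CO[C]CC1CC1`? The calculation gives a -43.5 kcal/mol reaction energy between the reactant and the product, each at its lowest located minimum, in electronic energy at B3LYP-D3(BJ)/def2-SVP in the gas phase. Beside it stands a -43.6 kcal/mol reaction energy between the reactant and the product, each at its lowest located minimum, in electronic energy at B3LYP/def2-SVP//B3LYP-D3(BJ)/def2-SVP in the gas phase. Next comes a -43.3 kcal/mol reaction energy between the reactant and the product, each at its lowest located minimum, in electronic energy at PBE0-D3(BJ)/def2-TZVP//B3LYP-D3(BJ)/def2-SVP in the gas phase. The series closes with a -41.4 kcal/mol reaction energy between the reactant and the product, each at its lowest located minimum, in electronic energy at ωB97X-D/def2-TZVP//B3LYP-D3(BJ)/def2-SVP in the gas phase.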